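A: Take the bonds in `[cH:6]1[c:1](N[C@H](c2cc3cc(c(cc3[nH]c2=O)OCc2ncccc2)Cl)C)c(=O)n(C)c(c1)C#N.[CH3:7]>>[nH]1c(c([C@H](C)N[C:1]2[C@@H:6]([CH3:7])C=C(N(C2=O)C)C#N)cc2c1cc(OCc1ncccc1)c(Cl)c2)=O`. C6-C7 forms, and C1-C6 becomes single; no bond breaks as drawn.
B: What kind of step is that?
A: The step is an addition of a small carbon radical to a carbon of a six-membered aromatic ring.
B: What sits on the reacting atoms?
A: C6 carries one hydrogen and keeps it in the product, where it also bears the new methyl group. Its neighbour C1 carries the amine nitrogen, which joins it to the stereocentre and the rest of the molecule. C1 also touches the ring carbonyl carbon, and in the product it is drawn as the radical centre. The cyano group stands on the ring carbon two bonds from C6.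
B: Two questions are open, then. How long is the new contact at the transition state, and how far has the ring bond stretched there?
A: The transition state has C6-C7 of length 2.31 Å at the saddle and C1-C6 at 1.38 Å at the saddle point.
B: And that ring bond on the two sides?
A: The computation gives C1-C6 measuring 1.36 Å at the path's start and C1-C6 at 1.50 Å at the path's product end.
B: What about the new bond in the product?
A: The computed structure shows C6-C7 at 1.54 Å at the path's product end.
B: How high is the barrier?
A: For the energies, values are gas-phase free energy (298 K and 1 atm, low modes treated after Grimme), measured from the isolated molecules. The source of both energies and geometries is the neural network potential OrbMol v2. This step has a barrier that comes to 16.2 kcal/mol. The barrier rests on a single starting conformer.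
B: And where do the two sides stand on the energy scale?
A: Between them lies a -15.1 kcal/mol reaction energy between the separated, relaxed molecules of both sides. The potential was built to copy ωB97M-V in def2-TZVPD. One shift fitted to DFT on related steps raised the energy of the separated reactants by four tenths of a kcal/mol.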